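`[N-:8]=[N+:7]=[O:2].C/[CH:3]=[CH:4]/C1CCC1>>C[C@@H:3]1[N:8]=[N:7][O:2][C@H:4]1C1CCC1`

`[N-:8]=[N+:7]=[O:2].C/[CH:3]=[CH:4]/CC#N>>C[C@H:3]1[N:8]=[N:7][O:2][C@@H:4]1CC#N`

Each of the two reactions drawn here, read from left to right, is a 1,3-dipolar cycloaddition of nitrous oxide to an alkene.

What stays the same in both reactions is nitrous oxide, an unbranched chain of three atoms with O2 at one end, N7 in the centre bearing a formal positive charge, and N8 at the other end bearing a formal negative charge. Also common to the cyclobutyl member and the cyanomethyl member is the alkene unit: C3 and C4 are joined by a double bond drawn trans, and C3 carries a methyl group. In each reaction two bonds form, O2-C4 and N8-C3. In the same step, O2-N7 drops to a single bond, and C4-C3 drops to a single bond. The one group that is changed sits on C4, an atom at one end of the new O2-C4 bond. In the cyclobutyl member it is a saturated ring of four carbon atoms, joined to C4 through one ring carbon. In the cyanomethyl member it is a methylene carbon joined to C4 and carrying a cyano group. Each product is a five-membered ring of O2, N7, N8, C3 and C4, with the methyl group on C3 and the changed group on C4. Neither product carries a formal charge.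

One set of geometries, from the gas phase, serves both media; either member's barrier starts from the separated molecules; at 1.0 kcal/mol or less a gap counts as too close to call; the numbers compared are electronic energies at B3LYP-D3(BJ)/def2-SVP.

In the gas phase the calculation gives 22.3 kcal/mol for the cyclobutyl member and 24.8 kcal/mol for the cyanomethyl member; the gap is 2.5 kcal/mol, and the lower barrier is the cyclobutyl member's.

In a conductor-like polarizable continuum model of toluene one finds a barrier of 22.2 kcal/mol for the cyclobutyl member and of 24.8 kcal/mol for the cyanomethyl member; between the two lies a gap of 2.6 kcal/mol, the cyclobutyl member being the lower.

The barriers move by -0.1 kcal/mol for the cyclobutyl member and by 0.0 kcal/mol for the cyanomethyl member between the gas phase and the conductor-like model of toluene; with its sign, as the cyanomethyl member's barrier less the cyclobutyl member's, the gap reads +2.5 kcal/mol and then +2.6 kcal/mol: a move of 0.1 kcal/mol.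

Among 214 counted pairs that 201 reactions of the class form, by size, the median move is 0.2 kcal/mol for a barrier and 0.2 kcal/mol for a gap, and eight gaps of ten move by 0.5 kcal/mol or less; among the 120 pairs with a called gap in the gas phase the order is the same in the conductor-like model of toluene for 114, the other way round for none and too close to call for 6; this pair is one of those counted.

With a further pair of the class in view, the gap in the gas phase stands for the gap in the conductor-like model of toluene, give or take 0.5 kcal/mol in eight cases of ten; a single barrier moves no further here than a gap: 0.2 kcal/mol in the median against 0.2 kcal/mol; how true the continuum model is lies outside these numbers.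

The gap of this pair moves by 0.1 kcal/mol, which lies within the 0.5 kcal/mol that covers eight cases of ten; the pair's order holds: the cyclobutyl member has the lower barrier in the gas phase and in the conductor-like model of toluene.

How often such an estimate holds was counted on some computed cases of the class; for further cases it may hold less often.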